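Notes for later on one step, forecast first and calculation second. The forecaster saw the two structures, the bonds that change, the level and the medium. It saw no number of the calculation: no energy, no length, no bond order.

Here is the step: `CCC[C:6](=O)[O:8]/[CH:1]=[N:3]/C>>CCC[C:6](=O)[N:3](C)[CH:1]=[O:8]`. The step drawn here, read from left to right, is a Mumm rearrangement.

Reading the left side: a chain of four carbons ends in the carbonyl carbon C6, and C6 is bonded to O8. O8 is bonded to C1, which bears one hydrogen and a double bond to N3, and N3 carries a methyl group. Reading the right side: C6 sits on N3, N3 still has its methyl group and its bond to C1, and C1 carries a double bond to O8. So N3-C6 forms and O8-C6 breaks. C1-O8 rises to a double bond and C1-N3 drops to a single bond. The butanoyl group has moved from O8 to N3 within one molecule, no hydrogen moves, and the carbonyl oxygen on C6 stays where it is.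

Now the forecast, from these drawings alone. The forecaster pictured a concerted shift of that group from O8 to N3. It reasoned that the lone pair on N3 should be a reasonable nucleophile toward C6. It expected C6 to go roughly tetrahedral at the transition state. The forecaster argued that trading the carbon-nitrogen double bond for a carbon-oxygen double bond should favor the product. It reasoned that the lone pair would reach C6 with poor orbital alignment, and that this should keep the barrier up. Weighing the two, it guessed a figure for the barrier. For the geometry it expected both partial bonds to be stretched at the transition state. It reasoned that the attack of N3 should be well along, so that N3-C6 would stay short of a simple midpoint. It expected O8-C6 to be lengthened as well. It concluded that bond formation and bond cleavage should be roughly equally far along, and that the transition state would be central.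

Now the calculation, starting with the energies. The level is ωB97M-V/def2-TZVP//B3LYP-D3(BJ)/def2-SVP in the gas phase and the energies are given in electronic energy, unless something else is named; a barrier is counted from the reactant at its lowest located minimum. For the overall step the calculation gives a reaction energy in electronic energy between the separate, relaxed molecules of the two sides at ωB97M-V/def2-TZVP//B3LYP-D3(BJ)/def2-SVP in the gas phase that comes to -15.8 kcal/mol. The climb comes out as a barrier in electronic energy above the reactant at its lowest located minimum at ωB97M-V/def2-TZVP//B3LYP-D3(BJ)/def2-SVP in the gas phase that comes to 24.9 kcal/mol. The blind forecast of 28.0 kcal/mol for the barrier in electronic energy above the reactant at its lowest located minimum at ωB97M-V/def2-TZVP//B3LYP-D3(BJ)/def2-SVP in the gas phase came out 3.1 kcal/mol too high.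

Next, the shape of the path. Along the path the bonds change in one stage, and the transition state carries a single imaginary frequency of 375i cm-1. That mode is worth dividing between the bonds in play. N3-C6 makes up 43% of the stretching of the two forming and breaking bonds in the imaginary mode, and O8-C6 makes up 57% of the stretching of the two forming and breaking bonds in the imaginary mode.

Now the distances, one bond at a time. Start with N3-C6, the bond that forms. The optimised path has N3-C6 measuring 1.42 Å at the product end of the path and N3-C6 measuring 1.92 Å at the transition state. The forecast of 1.85 Å for N3-C6 came out 0.07 Å too short, which counts as a hit.

Then O8-C6, the bond that breaks. Here the computed path has O8-C6 measuring 1.40 Å at the reactant end of the path and O8-C6 measuring 1.81 Å at the transition state. The forecast of 1.95 Å for O8-C6 came out 0.14 Å too long, which counts as a hit.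

Bond orders and charges come up now. By bond order is meant the Wiberg bond order in the IAO basis, by charge the IAO charge, at B3LYP-D3(BJ)/def2-SVP. The charges are best read in pairs, reactant end beside transition state. On the nitrogen side the calculation has N3 with a charge of -0.33 e at the reactant end of the path and N3 with a charge of -0.28 e at the transition state. On the oxygen side the pair is O8 with a charge of -0.33 e at the reactant end of the path and O8 with a charge of -0.44 e at the transition state. At the migrating carbon the pair is C6 with a charge of 0.54 e at the reactant end of the path and C6 with a charge of 0.50 e at the transition state.

For the bonds themselves, the optimised structure has an N3-C6 bond order of 0.41 and an O8-C6 bond order of 0.44. The two bonds to C1 show a C1-O8 bond order of 1.34 and a C1-N3 bond order of 1.59. Progress along the path is the last thing to write down. N3-C6 has covered 38% of the way to its product bond order, and O8-C6 has covered 53% of the way to its product bond order. The two forming and breaking bonds have made 46% of their change in bond order on average. The blind forecast that the transition state would be central holds: the transition state is central.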